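`C=[C:3]([CH:9]=O)/[C:4](O)=[CH:8]\C`

Two bonds carry this rearrangement: C9-C8 forms and C3-C9 breaks. In the reactant `C=[C:3]([CH:9]=O)/[C:4](O)=[CH:8]\C` the formyl carbon C9 is attached to C3, which also bears a terminal methylene group and is joined to C4. C4 holds the hydroxyl group and is doubly bonded to C8, the carbon with the methyl group. In the product `C=[C:3]=[C:4](O)[C@@H:8](C)[CH:9]=O` the formyl group stands on C8. As drawn, C4-C8 drops to a single bond, and C4-C3 rises to a double bond, so that C3 becomes the middle carbon of an allene. C8 becomes a stereocentre in the same step. The whole change is `C=[C:3]([CH:9]=O)/[C:4](O)=[CH:8]\C>>C=[C:3]=[C:4](O)[C@@H:8](C)[CH:9]=O`.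

At the saddle point the reacting atoms C3, C4, C8 and C9 form a ring of four atoms, the formyl carbon passing from one end of the three-carbon unit to the other. The saddle point and the minima on both sides of it were optimised at B3LYP-D3(BJ)/def2-SVP in the gas phase; every other level discussed below is a single point on those structures.

What this case can show is limited to one matter. How high is the barrier of such a formyl shift, and by how much does the number differ among the three levels applied to this saddle point? What part of it belongs to the dispersion term? A convention is needed for what comes next: barriers are counted from the minimum at the reactant end of the path; unless something else is named they are given in electronic energy, in the gas phase, at B3LYP-D3(BJ)/def2-SVP.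

The shifts are taken up ahead of the barriers themselves. For the dispersion correction, at B3LYP-D3(BJ)/def2-SVP, in electronic energy, the D3(BJ) dispersion term moves the barrier, counted from the minimum at the reactant end of the path, by 0.2 kcal/mol, which counts as about the same. For the remaining level, set against B3LYP-D3(BJ)/def2-SVP, ωB97M-V/def2-TZVP//B3LYP-D3(BJ)/def2-SVP raises the barrier, counted from the minimum at the reactant end of the path, by 1.6 kcal/mol, both in electronic energy in the gas phase.

As for the barriers, keeping the structures of the saddle point and of the minima on both sides as B3LYP-D3(BJ)/def2-SVP gave them, the barrier in electronic energy above the minimum at the reactant end of the path in the gas phase is 63.8 kcal/mol at B3LYP-D3(BJ)/def2-SVP, 63.6 kcal/mol at B3LYP/def2-SVP and 65.3 kcal/mol at ωB97M-V/def2-TZVP.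

The reaction energies are a separate matter, and they are given in the same order of levels. The geometry's own level yields a reaction energy in electronic energy between the minima at the two ends of the path at B3LYP-D3(BJ)/def2-SVP in the gas phase that comes to 18.9 kcal/mol. With the dispersion term left out, the calculation has a reaction energy in electronic energy between the minima at the two ends of the path at B3LYP/def2-SVP//B3LYP-D3(BJ)/def2-SVP in the gas phase that comes to 18.5 kcal/mol. The third level assigns to the step a reaction energy in electronic energy between the minima at the two ends of the path at ωB97M-V/def2-TZVP//B3LYP-D3(BJ)/def2-SVP in the gas phase that comes to 16.9 kcal/mol.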